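`C=[CH:1]C.C[C:2](=O)[NH2:4]`

Notes to self on the ring where everything happens: at the saddle point the reacting atoms C1, C2, N4 and H1 form a ring of four atoms. The step is `C=[CH:1]C.C[C:2](=O)[NH2:4]>>C=[C:1](C)[C:2](C)=O.[NH3:4]`. The partners are the alkene `C=[CH:1]C` and the amide `C[C:2]([NH2:4])=O`. C1 is the inner alkene carbon; it carries a methyl group and H1. C2 is the carbonyl carbon, and N4 is the amino nitrogen attached to it.

Bookkeeping from the drawn structures. C2-C1 forms and N4-H1 forms. C1-H1 breaks and C2-N4 breaks. So two bonds form, two bonds break, and the acetyl group changes places with a hydrogen atom. The products are the enone `C=C(C)C(C)=O` and ammonia, `N`. The carbon-carbon double bond and the carbonyl group are drawn the same on both sides.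

The saddle point and the minima on both sides were optimised at B3LYP-D3(BJ)/def2-SVP in the gas phase; every other level here is a single point on those structures.

Open questions for later reading. How high is the barrier of this four-atom exchange? What does each of the other levels give for it on the same structures? What does the reaction energy come to at each level? How does the dispersion term enter?

Convention to keep in mind: what follows is electronic energy at B3LYP-D3(BJ)/def2-SVP in the gas phase wherever nothing else is named, with each barrier counted from the separated molecules.

Barriers, all levels side by side: keeping the structures of the saddle point and of the minima on both sides as B3LYP-D3(BJ)/def2-SVP gave them, the barrier in electronic energy above the separated molecules in the gas phase is 69.4 kcal/mol at B3LYP-D3(BJ)/def2-SVP, 75.5 kcal/mol at B3LYP/def2-SVP, 74.7 kcal/mol at M06-2X/def2-TZVP and 75.1 kcal/mol at ωB97M-V/def2-TZVP.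

Reaction energies next, same order of levels. The geometry's own level has a reaction energy in electronic energy between the separate, relaxed molecules of the two sides at B3LYP-D3(BJ)/def2-SVP in the gas phase that comes to 10.1 kcal/mol. With the dispersion term left off there is a reaction energy in electronic energy between the separate, relaxed molecules of the two sides at B3LYP/def2-SVP//B3LYP-D3(BJ)/def2-SVP in the gas phase that comes to 12.2 kcal/mol. The third level on my list yields a reaction energy in electronic energy between the separate, relaxed molecules of the two sides at M06-2X/def2-TZVP//B3LYP-D3(BJ)/def2-SVP in the gas phase that comes to 8.0 kcal/mol. The fourth one has a reaction energy in electronic energy between the separate, relaxed molecules of the two sides at ωB97M-V/def2-TZVP//B3LYP-D3(BJ)/def2-SVP in the gas phase that comes to 7.7 kcal/mol.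

Now the shifts against the geometry's own level. On the dispersion term: at B3LYP-D3(BJ)/def2-SVP, in electronic energy, the D3(BJ) dispersion term lowers the barrier, counted from the separated molecules, by 6.1 kcal/mol. Next level: in electronic energy in the gas phase, the change from B3LYP-D3(BJ)/def2-SVP to M06-2X/def2-TZVP//B3LYP-D3(BJ)/def2-SVP raises the barrier, counted from the separated molecules, by 5.3 kcal/mol. And the remaining one: in electronic energy in the gas phase, the change from B3LYP-D3(BJ)/def2-SVP to ωB97M-V/def2-TZVP//B3LYP-D3(BJ)/def2-SVP raises the barrier, counted from the separated molecules, by 5.7 kcal/mol.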